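`C[C:2]([O:8][C@@H:3](C(N)=O)[CH:9]=[CH2:5])=[CH2:4]`

Notes to self on what "the barrier" means for this rearrangement. Start with the ring of six reacting atoms: C4, C2, O8, C3, C9, C5. The reactant is `C[C:2]([O:8][C@@H:3](C(N)=O)[CH:9]=[CH2:5])=[CH2:4]`, with O8 joining the vinylic carbon C2 to C3, which carries the amide group and the vinyl unit. Going round the ring: C4-C5 forms, O8-C3 breaks. C2-O8 rises to a double bond and so does C3-C9. C4-C2 drops to a single bond, and C9-C5 drops to a single bond too. That leaves the ketone `C[C:2](=[O:8])[CH2:4][CH2:5]/[CH:9]=[CH:3]/C(N)=O`. The saddle point located for this step has the six atoms in a boat shape, with the amide carbonyl s-cis to the forming C3-C9 double bond.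

Questions to keep open: how high is the climb? Which number do I quote when somebody asks for the barrier? How much does the answer depend on the kind of energy, and how much on the level?

Convention before any number: barriers are counted from the reactant at its lowest located minimum; unless something else is named they are given in electronic energy, in the gas phase, at ωB97M-V/def2-TZVP//B3LYP-D3(BJ)/def2-SVP.

In that convention the calculation gives a barrier of 34.0 kcal/mol in electronic energy above the reactant at its lowest located minimum at ωB97M-V/def2-TZVP//B3LYP-D3(BJ)/def2-SVP in the gas phase.

Now the kinds of energy, one at a time. Zero-point energy is the vibrational energy that a molecule keeps even in its lowest vibrational state, so reactant and saddle point each carry their own amount. Including it leads to a barrier of 32.9 kcal/mol in electronic energy with zero-point energy above the reactant at its lowest located minimum at ωB97M-V/def2-TZVP//B3LYP-D3(BJ)/def2-SVP in the gas phase. The next rung is a barrier of 32.5 kcal/mol in enthalpy above the reactant at its lowest located minimum at ωB97M-V/def2-TZVP//B3LYP-D3(BJ)/def2-SVP in the gas phase. For the shift itself, going from electronic energy to enthalpy at B3LYP-D3(BJ)/def2-SVP in the gas phase lowers the barrier, counted from the reactant at its lowest located minimum, by 1.6 kcal/mol. With the thermal terms complete, the computed value is a barrier of 33.5 kcal/mol in free energy (harmonic, 1 atm) above the reactant at its lowest located minimum at ωB97M-V/def2-TZVP//B3LYP-D3(BJ)/def2-SVP in the gas phase. Treating the low modes differently, I get a barrier of 33.4 kcal/mol in free energy (low modes after Grimme, 1 atm) above the reactant at its lowest located minimum at ωB97M-V/def2-TZVP//B3LYP-D3(BJ)/def2-SVP in the gas phase. Changing the standard state leaves a barrier of 33.5 kcal/mol in free energy (harmonic, 1 M) above the reactant at its lowest located minimum at ωB97M-V/def2-TZVP//B3LYP-D3(BJ)/def2-SVP in the gas phase. Seen as a shift, going from electronic energy to free energy (harmonic, 1 atm) at B3LYP-D3(BJ)/def2-SVP in the gas phase moves the barrier, counted from the reactant at its lowest located minimum, by 0.5 kcal/mol, which counts as about the same.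

Then the level of theory, same geometries throughout. Side by side: keeping the structures of the saddle point and of the minima on both sides as B3LYP-D3(BJ)/def2-SVP gave them, the barrier in electronic energy above the reactant at its lowest located minimum in the gas phase is 26.1 kcal/mol at B3LYP-D3(BJ)/def2-SVP, 26.5 kcal/mol at B3LYP/6-31G(d), 29.8 kcal/mol at PBE0-D3(BJ)/def2-SVP, 33.9 kcal/mol at ωB97X-D/def2-SVP and 34.0 kcal/mol at ωB97M-V/def2-TZVP. The shifts against the geometry's own level come next. Set against B3LYP-D3(BJ)/def2-SVP, B3LYP/6-31G(d)//B3LYP-D3(BJ)/def2-SVP moves the barrier, counted from the reactant at its lowest located minimum, by 0.4 kcal/mol, which counts as about the same, both in electronic energy in the gas phase. Set against B3LYP-D3(BJ)/def2-SVP, PBE0-D3(BJ)/def2-SVP//B3LYP-D3(BJ)/def2-SVP raises the barrier, counted from the reactant at its lowest located minimum, by 3.7 kcal/mol, both in electronic energy in the gas phase. Set against B3LYP-D3(BJ)/def2-SVP, ωB97X-D/def2-SVP//B3LYP-D3(BJ)/def2-SVP raises the barrier, counted from the reactant at its lowest located minimum, by 7.8 kcal/mol, both in electronic energy in the gas phase.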